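Question: how high is the barrier for the addition of `COC[N:2]=[N+:4]=[N-:1]` to `[CH2:7]=[CH:9]N(C)C`, and what does that number depend on?

Start with the drawn structures. In the azide, N2 carries a methoxymethyl group, N4 is the central nitrogen with the formal positive charge, and N1 is the terminal nitrogen with the formal negative charge. In the alkene, C9 carries the dimethylamino group and C7 is an unsubstituted methylene end. N2-C9 forms and N1-C7 forms in the same step, and the product `COC[N:2]1[N:4]=[N:1][CH2:7][C@@H:9]1N(C)C` is a five-membered ring in which the amino-bearing carbon stands next to the substituted nitrogen. C9-C7 drops to a single bond, and so does N2-N4.

The forecaster reasoned that the amino group pushes electron density into the alkene and that such a partner should ease the addition of an azide. It thought the oxygen of the methoxymethyl group would help somewhat as well. For the reaction energy the forecaster argued that two pi bonds would be exchanged for two sigma bonds, which should release much energy. It expected the loss of the delocalisation between amino group and alkene to take a part of that back.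

Now the energies need a convention: barriers are counted from the separated molecules; unless something else is named they are given in electronic energy, in the gas phase, at ωB97M-V/def2-TZVP//B3LYP-D3(BJ)/def2-SVP. For the saddle point, with its ring of five reacting atoms, the calculation finds a barrier in electronic energy above the separated molecules at ωB97M-V/def2-TZVP//B3LYP-D3(BJ)/def2-SVP in the gas phase that comes to 14.7 kcal/mol. The blind forecast of 16.0 kcal/mol for the barrier in electronic energy above the separated molecules at ωB97M-V/def2-TZVP//B3LYP-D3(BJ)/def2-SVP in the gas phase came out 1.3 kcal/mol too high, which counts as a hit. On the product side stands a -30.1 kcal/mol reaction energy in electronic energy between the separate, relaxed molecules of the two sides at ωB97M-V/def2-TZVP//B3LYP-D3(BJ)/def2-SVP in the gas phase. As to this second quantity, the blind forecast of -33.0 kcal/mol for the reaction energy in electronic energy between the separate, relaxed molecules of the two sides at ωB97M-V/def2-TZVP//B3LYP-D3(BJ)/def2-SVP in the gas phase came out 2.9 kcal/mol too low.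

The first thing that can be varied is the starting point of the count. The two partners form a complex on the way to the saddle point, and from there the same saddle point has a barrier in electronic energy above the complex of the two partners at ωB97M-V/def2-TZVP//B3LYP-D3(BJ)/def2-SVP in the gas phase that comes to 17.4 kcal/mol. At the level of the geometries themselves, counted from the complex of the two partners the barrier in electronic energy at B3LYP-D3(BJ)/def2-SVP in the gas phase is 4.9 kcal/mol higher than counted from the separated molecules. The depth of the complex is no sharp number here: in a double-zeta basis close partners borrow each other's basis functions, and that lowers both the complex and the transition state by a few kcal/mol against the separated molecules.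

The second is the level of theory applied to unchanged geometries: with the saddle point and the minima on both sides kept as optimised at B3LYP-D3(BJ)/def2-SVP, the barrier in electronic energy above the separated molecules in the gas phase comes to 6.9 kcal/mol at B3LYP-D3(BJ)/def2-SVP, 12.4 kcal/mol at B3LYP/6-31G(d), 10.7 kcal/mol at M06-2X/6-31G(d), 12.5 kcal/mol at ωB97X-D/6-311+G(d,p) and 14.7 kcal/mol at ωB97M-V/def2-TZVP. Taken one level at a time, set against B3LYP-D3(BJ)/def2-SVP, B3LYP/6-31G(d)//B3LYP-D3(BJ)/def2-SVP raises the barrier, counted from the separated molecules, by 5.5 kcal/mol, both in electronic energy in the gas phase. Next, set against B3LYP-D3(BJ)/def2-SVP, M06-2X/6-31G(d)//B3LYP-D3(BJ)/def2-SVP raises the barrier, counted from the separated molecules, by 3.8 kcal/mol, both in electronic energy in the gas phase. Finally, set against B3LYP-D3(BJ)/def2-SVP, ωB97X-D/6-311+G(d,p)//B3LYP-D3(BJ)/def2-SVP raises the barrier, counted from the separated molecules, by 5.5 kcal/mol, both in electronic energy in the gas phase.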